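Reaction for these notes: `COC(=O)[C:3]1=[C:2](c2ccco2)[CH2:8][C:7](=[O:1])[CH2:9]1>>COC(=O)[C:3]([C:2](c1ccco1)=[CH2:8])=[CH2:9].[C-:7]#[O+:1]`.

C8-C7 and C9-C7 break, and C7 leaves with O1 as carbon monoxide, drawn with a triple bond between C7 and O1, a formal negative charge on C7 and a formal positive charge on O1.

The reactant is a cyclic ketone with five ring atoms and one carbon-carbon double bond in the ring. C7 is the carbonyl carbon, and its two ring neighbours, C8 and C9, are methylene carbons. C8 is joined to C2, C9 is joined to C3, and C2 and C3 are the two ends of the ring double bond. Neither C2 nor C3 bears a hydrogen. C2 carries a furan ring, attached through the furan carbon next to the furan oxygen. C3 carries a methyl ester group, attached through the ester's carbonyl carbon.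

In the same step, C2-C3 drops to a single bond, and C8-C2 and C3-C9 each rise to a double bond. The ketone ring is gone. The organic product is an open-chain diene, and C8 and C9 are now its two methylene ends.

As drawn, this reaction is a cheletropic loss of carbon monoxide from a cyclic ketone to a diene; a card (the numbers of one class's reactions, counted together) of that class is counted over 32 such reactions that we have computed ourselves; all of them start from a 3-cyclopentenone with a chloro, methoxycarbonyl, methyl, phenyl or trifluoromethyl group on one double-bond carbon and an aryl or hetaryl group on the other. Among the card's reactions the group on the other double-bond carbon changes. The level is ωB97M-V/def2-TZVP//B3LYP-D3(BJ)/def2-SVP in the gas phase, the energies are electronic, and a barrier counts from the minimum at the reactant end of the path. Half of the card's barriers lie under 57.3 kcal/mol, half over it; the middle eight tenths reach from 55.0 kcal/mol to 58.1 kcal/mol. How far the median of the others carries as an estimate, the members show: left out in turn and given it, they are missed by 0.9 kcal/mol on the mean; for 81% of them it lies within two kcal/mol. The estimate for this reaction is 57.3 kcal/mol: the median of the members beside it. The calculation on this reaction itself puts the barrier at 55.3 kcal/mol. The range of eight in ten of the card's barriers has this one inside it. The estimate missed by 2.0 kcal/mol, too high; that is larger than the card's mean error of 0.9 kcal/mol. Of the two breaking bonds the card counts, in each reaction, the shorter and the longer; at the saddle point, the shorter breaking bond (C9-C7 here) spans 2.07 Å to 2.12 Å over the card's middle eight tenths, is estimated at 2.08 Å and calculated at 2.14 Å; the longer breaking bond (C8-C7 here) spans 2.13 Å to 2.19 Å over the card's middle eight tenths, is estimated at 2.16 Å and calculated at 2.15 Å.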